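The forecaster saw the structures and the bonds that change, and it saw no number of the calculation. The step as drawn is `CO[C:3](=[CH2:4])[O:9][CH2:5][C:2](c1cc(F)cc(F)c1)=[CH2:6]>>CO[C:3]([CH2:4][CH2:6][C:2](c1cc(F)cc(F)c1)=[CH2:5])=[O:9]`.

The step drawn here, read from left to right, is a Claisen-type [3,3]-sigmatropic rearrangement of an allyl vinyl or allyl aryl ether, sulfide or amine.

What do the drawn structures hold? C3 carries the methoxy group and a double bond to C4. O9 joins C3 to C5, and C5 is joined to C2. C2 carries the ring with its two fluorines and a double bond to C6. On the product side C4-C6 is the new bond and O9-C5 is lost. C3-O9 rises to a double bond, which gives an ester, and C5-C2 rises to a double bond, which gives a terminal alkene. C4-C3 and C2-C6 drop to single bonds. The reacting atoms C4, C3, O9, C5, C2 and C6 form a ring of six atoms at the transition state, in a boat shape.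

What should these structures do to the barrier and to the look of the transition state? The forecaster reasoned that the methoxy group on C3 would make the breaking carbon-oxygen bond more willing to stretch. It expected the carbonyl developing on O9 to be well stabilized. That should give the transition state a somewhat dissociative character. The forecaster argued that the difluorophenyl group on C2 would conjugate with the double bond forming to C5 and lower the energy of the transition state. It judged the effect of the remote fluorines to be small. The boat should pay for eclipsing and for poorer orbital overlap, and that cost would add to the barrier. The forecaster guessed a figure for the barrier and a length for each of the two bonds. It concluded that the transition state would be central.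

How high is the climb? Barriers are counted from the reactant at its lowest located minimum; unless something else is named they are given in electronic energy, in the gas phase, at ωB97M-V/def2-TZVP//B3LYP-D3(BJ)/def2-SVP. The calculation gives a barrier in electronic energy above the reactant at its lowest located minimum at ωB97M-V/def2-TZVP//B3LYP-D3(BJ)/def2-SVP in the gas phase that comes to 27.2 kcal/mol. The blind forecast of 27.0 kcal/mol for the barrier in electronic energy above the reactant at its lowest located minimum at ωB97M-V/def2-TZVP//B3LYP-D3(BJ)/def2-SVP in the gas phase came out 0.2 kcal/mol too low, which counts as a hit. For the step as a whole, the computed result is a reaction energy in electronic energy between the separate, relaxed molecules of the two sides at ωB97M-V/def2-TZVP//B3LYP-D3(BJ)/def2-SVP in the gas phase that comes to -36.4 kcal/mol.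

How many stages does the path take? The path has a single stage.

What becomes of the new bond? Two values frame it: C4-C6 measuring 1.54 Å at the product end of the path, and C4-C6 measuring 2.32 Å at the transition state. The forecast of 2.30 Å for C4-C6 came out 0.02 Å too short, which counts as a hit.

And the bond that breaks? It has two values as well: O9-C5 measuring 1.42 Å at the reactant end of the path, and O9-C5 measuring 1.75 Å at the transition state. The forecast of 2.05 Å for O9-C5 came out 0.30 Å too long.

That leaves the look of the transition state. The charges are IAO charges and the bond orders are of Wiberg's kind, in the IAO basis, at B3LYP-D3(BJ)/def2-SVP. The forming and breaking bonds appear as C4-C6 with a bond order of 0.34 at the transition state and O9-C5 with a bond order of 0.56. Around C3 the calculation has C3-O9 with a bond order of 1.29 and C4-C3 with a bond order of 1.43. Around C2 stand C5-C2 with a bond order of 1.25 and C2-C6 with a bond order of 1.48. C4-C6 has covered 34% of the way to its product bond order, and O9-C5 has covered 41% of the way to its product bond order. On average the two forming and breaking bonds stand at 38% of their change in bond order. The blind forecast that the transition state would be central does not hold: the saddle point is early.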